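The step as drawn is `C[C:6]1=[CH:5]CC[CH:8]=[CH:1]1.C[C:7]#[C:3]C=O>>C[C:6]1=[CH:1][C@@H:8]2CC[C@H:5]1[C:7](C)=[C:3]2C=O`. On the alkyne, C3 carries the aldehyde group and C7 carries a methyl group. In the six-membered ring, C5 and C8 are the outer carbons of the two double bonds, and each has a ring methylene beside it. C6, next to C5, carries a methyl group, while C1, next to C8, carries only hydrogen. The drawing pairs C7, the methyl-bearing alkyne carbon, with C5, and it pairs C3, the aldehyde-bearing alkyne carbon, with C8.

Reading the product against the starting materials, C5-C7 forms and C8-C3 forms. C5-C6 drops to a single bond, C1-C8 drops to a single bond, C3-C7 drops to a double bond, and C6-C1 rises to a double bond. As drawn, from left to right, this step is a Diels-Alder reaction with an alkyne as the dienophile. Turning an acyl group about its bond to the alkyne carbon can give more than one saddle point, and only one of them is given here, so its barrier is not shown to be the lowest; a check of eight reactions of amide, aldehyde, trifluoromethyl ketone and diester alkynes (b3lyp-d3bj with def2-svp, up to five starts each) found two to four, the two lowest about the same in height on six, close on two.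

The saddle point and the minima on both sides were optimised at B3LYP-D3(BJ)/def2-SVP, and at the saddle point the reacting atoms form a ring of six atoms. Every other level here is a single point on those geometries.

A synthetic chemist wants a barrier to plan around, and this barrier comes with a level attached. What does the dispersion term do to it? What does a change of basis set do to it? The setting, unless another is named: electronic energy, B3LYP-D3(BJ)/def2-SVP, the gas phase, with a barrier measured from the separated molecules. On the dispersion question, at B3LYP-D3(BJ)/def2-SVP, in electronic energy, the D3(BJ) dispersion term lowers the barrier, counted from the separated molecules, by 10.6 kcal/mol. For the basis set, going from B3LYP-D3(BJ)/def2-SVP to B3LYP-D3(BJ)/6-31G(d)//B3LYP-D3(BJ)/def2-SVP, in electronic energy in the gas phase, lowers the barrier, counted from the separated molecules, by 1.2 kcal/mol.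

With those two shifts in hand, how high does the barrier stand? On the geometries optimised at B3LYP-D3(BJ)/def2-SVP, the saddle point's and those of the minima on both sides, the barrier in electronic energy above the separated molecules in the gas phase comes to 11.5 kcal/mol at B3LYP-D3(BJ)/def2-SVP, 22.1 kcal/mol at B3LYP/def2-SVP and 10.3 kcal/mol at B3LYP-D3(BJ)/6-31G(d).

Now the other end of the path, the product against the starting materials. The calculation gives a reaction energy of -57.3 kcal/mol at B3LYP-D3(BJ)/def2-SVP in the gas phase, in electronic energy, between the separate, relaxed molecules of the two sides. Next in the same order of levels comes a reaction energy of -47.1 kcal/mol at B3LYP/def2-SVP//B3LYP-D3(BJ)/def2-SVP in the gas phase, in electronic energy, between the separate, relaxed molecules of the two sides. Last in that order stands a reaction energy of -57.4 kcal/mol at B3LYP-D3(BJ)/6-31G(d)//B3LYP-D3(BJ)/def2-SVP in the gas phase, in electronic energy, between the separate, relaxed molecules of the two sides. Outside that comparison, ωB97M-V/def2-TZVP, which benchmarks usually find more accurate, gives this step a barrier of 19.6 kcal/mol on the same geometries. ωB97M-V/def2-TZVP also gives this step a reaction energy of -56.3 kcal/mol, though there it is not clearly the better level.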